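Which bonds have to be made and which broken in `N#C[C:4]1=[C:1]([N+](=O)[O-])[C@@H:9]2O[C@H:5]1[CH:7]=[CH:2]2>>N#C[C:4]#[C:1][N+](=O)[O-].o1[cH:9][cH:2][cH:7][cH:5]1`? Two bonds break, C9-C1 and C5-C4, and no bond forms between atoms that start apart. The step drawn here, read from left to right, is a retro-Diels-Alder loss of an alkyne from a 7-oxanorbornadiene to a furan.

What do the structures say before any energy enters? C1 carries the nitro group and C4 the cyano group, and the two are joined by a double bond. The oxygen bridges C9 and C5, and the five-membered ring of that oxygen, C9, C2, C7 and C5 is already present in the reactant. Once the two bonds are gone, C4-C1 becomes the triple bond of `N#CC#C[N+](=O)[O-]`. The ring is left as `[cH:7]1[cH:2][cH:9]o[cH:5]1`. Drawn with localised bonds, C9-C2 and C7-C5 each rise to a double bond, and C2-C7 drops to a single bond.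

Which level located these structures? The saddle point and the minima on both sides were optimised at B3LYP-D3(BJ)/def2-SVP in gas phase, and each other level is a single point on those structures. A sceptic then has two things to ask. How high is the barrier for this step? And how much of that number belongs to the level chosen?

Read every energy as electronic energy at B3LYP-D3(BJ)/def2-SVP in the gas phase unless the sentence names something else, and every barrier as measured from the reactant at its lowest located minimum.

The differences come ahead of the barriers themselves, with the levels taken one basis set after another. What does the first single-point level do? With B3LYP-D3(BJ)/def2-SVP as the reference, M06-2X/6-31G(d)//B3LYP-D3(BJ)/def2-SVP gives a barrier, counted from the reactant at its lowest located minimum, that is 7.5 kcal/mol higher, in electronic energy in the gas phase. And the second basis set? With B3LYP-D3(BJ)/def2-SVP as the reference, M06-2X/6-311+G(d,p)//B3LYP-D3(BJ)/def2-SVP gives a barrier, counted from the reactant at its lowest located minimum, that is 6.6 kcal/mol higher, in electronic energy in the gas phase. And the third? With B3LYP-D3(BJ)/def2-SVP as the reference, M06-2X/def2-TZVP//B3LYP-D3(BJ)/def2-SVP gives a barrier, counted from the reactant at its lowest located minimum, that is 6.2 kcal/mol higher, in electronic energy in the gas phase.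

Those are differences, and a reader still has to know the barriers they separate. The series opens with a barrier in electronic energy above the reactant at its lowest located minimum at B3LYP-D3(BJ)/def2-SVP in the gas phase that comes to 31.0 kcal/mol. Next in the same order comes a barrier in electronic energy above the reactant at its lowest located minimum at M06-2X/6-31G(d)//B3LYP-D3(BJ)/def2-SVP in the gas phase that comes to 38.5 kcal/mol. The second basis set brings a barrier in electronic energy above the reactant at its lowest located minimum at M06-2X/6-311+G(d,p)//B3LYP-D3(BJ)/def2-SVP in the gas phase that comes to 37.6 kcal/mol. The third brings a barrier in electronic energy above the reactant at its lowest located minimum at M06-2X/def2-TZVP//B3LYP-D3(BJ)/def2-SVP in the gas phase that comes to 37.2 kcal/mol.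

One question remains, and it concerns the far end of the path: what separates the reactant from the alkyne and the furan once they stand apart and relaxed? The series opens here with a reaction energy in electronic energy between the separate, relaxed molecules of the two sides at B3LYP-D3(BJ)/def2-SVP in the gas phase that comes to 29.2 kcal/mol. Next comes a reaction energy in electronic energy between the separate, relaxed molecules of the two sides at M06-2X/6-31G(d)//B3LYP-D3(BJ)/def2-SVP in the gas phase that comes to 34.7 kcal/mol. The second basis set brings a reaction energy in electronic energy between the separate, relaxed molecules of the two sides at M06-2X/6-311+G(d,p)//B3LYP-D3(BJ)/def2-SVP in the gas phase that comes to 32.7 kcal/mol. The third brings a reaction energy in electronic energy between the separate, relaxed molecules of the two sides at M06-2X/def2-TZVP//B3LYP-D3(BJ)/def2-SVP in the gas phase that comes to 30.0 kcal/mol.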